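All the forecaster could see were the drawn structures, the bonds that change, the level and the medium; every number of the calculation stayed hidden from it. The drawing it had in front of it is this: `[Cl:8][C:5][Cl:6].COC(=O)CC(C)(C)[C:1]#[CH:3]>>COC(=O)CC(C)(C)[C:1]1=[CH:3][C@:5]1([Cl:8])[Cl:6]`.

As drawn, from left to right, this step is an addition of a singlet carbene to an alkyne (a cyclopropene forms). Partner A is `[Cl:8][C:5][Cl:6]`, which bears C5, Cl6 and Cl8, and partner B is `[CH:3]#[C:1]C(C)(C)CC(=O)OC`, which bears C1 and C3.

Start with what the drawing shows. In partner A, C5 carries Cl6 and Cl8 and nothing else. In partner B, a triple bond joins C1 and C3. C3 is the terminal carbon and carries one hydrogen. C1 carries a quaternary carbon with two methyl groups, and a methylene group links that carbon to the ester group. Two bonds form, C5-C3 and C5-C1, and the product holds a three-membered ring. C3-C1 is drawn triple on the left and double on the right.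

The forecaster reasoned that the carbene would be a strong electrophile through its empty orbital, eager to add. A triple bond was thought to hold its electrons more tightly than a double bond, so the forecaster expected a real barrier, above that of an ordinary alkene. The alkyl group on C1 should lower the barrier slightly, and the ester group should stay a spectator. The forecaster concluded with a single figure above the separated molecules. The transition state should be early, with the new bonds still long. The forecaster reasoned that positive character would build on C1, so C5 should sit closer to C3 than to C1. It guessed a length for each of the two new bonds.

Now for the calculation, beginning with the energy of the step. Unless the sentence names something else, read every energy as electronic energy with zero-point energy at ωB97M-V/def2-TZVP on geometries from B3LYP-D3(BJ)/def2-SVP in the gas phase and every barrier as measured from the separated molecules. Across the whole step the calculation has a -66.3 kcal/mol reaction energy in electronic energy with zero-point energy between the separate, relaxed molecules of the two sides at ωB97M-V/def2-TZVP//B3LYP-D3(BJ)/def2-SVP in the gas phase. The path runs in one stage. The first count of the climb gives a barrier that comes to 5.3 kcal/mol in electronic energy with zero-point energy above the complex of the two partners at ωB97M-V/def2-TZVP//B3LYP-D3(BJ)/def2-SVP in the gas phase. The second count gives a barrier that comes to 1.8 kcal/mol in electronic energy with zero-point energy above the separated molecules at ωB97M-V/def2-TZVP//B3LYP-D3(BJ)/def2-SVP in the gas phase. The blind forecast of 7.0 kcal/mol for the barrier in electronic energy with zero-point energy above the separated molecules at ωB97M-V/def2-TZVP//B3LYP-D3(BJ)/def2-SVP in the gas phase turned out 5.2 kcal/mol too high.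

Next, the geometry where the two partners meet. The optimised structure has a C5-C3 distance of 2.56 Å at the transition state. The forecast of 2.20 Å for C5-C3 turned out 0.36 Å too short. The bond from C5 to C1 comes out with a C5-C1 distance of 2.20 Å. The forecast of 2.55 Å for C5-C1 turned out 0.35 Å too long. Once the ring has closed, the calculation has a C5-C3 distance of 1.45 Å at the product end of the path and a C5-C1 distance of 1.46 Å.

What does it cost the two partners to reach that geometry? The electronic distortion energy of partner A at B3LYP-D3(BJ)/def2-SVP in the gas phase, 0.5 kcal/mol, is smaller than that of partner B, 3.6 kcal/mol. Against that cost the calculation sets an electronic interaction energy of -8.1 kcal/mol between the two distorted partners at the transition state at B3LYP-D3(BJ)/def2-SVP in the gas phase.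

The free partners come next, with their frontier orbitals. Partner B has the HOMO of partner B at -7.3 eV at B3LYP-D3(BJ)/def2-SVP, and partner A has the LUMO of partner A at -3.4 eV at B3LYP-D3(BJ)/def2-SVP. The gap from the HOMO of partner B to the LUMO of partner A at B3LYP-D3(BJ)/def2-SVP, 3.9 eV, is smaller than the gap from the HOMO of partner A to the LUMO of partner B at B3LYP-D3(BJ)/def2-SVP, 7.2 eV.

That leaves the electrons and the bonds themselves. Charges are IAO charges and bond orders are Wiberg bond orders in the IAO basis, at B3LYP-D3(BJ)/def2-SVP. Partner A has taken up 0.17 e of charge at the transition state, and partner B has given up 0.17 e of charge at the transition state. The two new bonds show a bond order of 0.26 for C5-C3 at the transition state and a bond order of 0.26 for C5-C1. The three bonds already present show a bond order of 2.59 for C3-C1, a bond order of 1.18 for Cl8-C5 and a bond order of 1.19 for C5-Cl6.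

How far has the step gone at this point? C5-C3 has covered 22% of the way to its product bond order, and C5-C1 has covered 24% of the way to its product bond order. At the transition state, C5-C1 and C5-C3 are about equally far along, with a synchronicity of 0.97 at the transition state. On average the two forming bonds stand at 23% of their change in bond order at the transition state. The blind forecast that the transition state would be early holds: the transition state is early.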